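Good, the marker is in our hands, so let us take this slowly and put the reaction on the board as drawn: `FC(F)[C:2]#[N+:8][S-:9].CC(=O)O[CH:3]=[C:6](C)C>>CC(=O)O[C@H:3]1[C:2](C(F)F)=[N:8][S:9][C:6]1(C)C`. On the left, C2 carries a difluoromethyl group and is joined to N8, and N8 is joined in turn to S9. N8 bears a formal positive charge and S9 a formal negative charge. In the second molecule, C3 carries one hydrogen and the oxygen of an acetate ester group, while C6 carries two methyl groups. C3 and C6 are the two ends of the carbon-carbon double bond.

Now the right-hand side. The product holds a five-membered ring. Going around it we meet C2, N8, S9, C6 and C3. Two bonds form, C2-C3 and S9-C6. C3-C6 drops to a single bond. C2-N8 is drawn triple on the left and double on the right. The formal charges on N8 and S9 are gone from the drawing. C2 keeps its difluoromethyl group, C3 keeps its ester oxygen, and C6 keeps both methyl groups. C2 ends up bonded to N8, C3 and the difluoromethyl carbon. S9 ends up bonded to N8 and C6. C3 is drawn with a defined configuration.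

The step drawn here, read from left to right, is a 1,3-dipolar cycloaddition of a nitrile sulfide to an alkene.

To walk along the path we need our terms. By bond order is meant the Wiberg bond order in the IAO basis, by charge the IAO charge. Barriers are counted from the complex of the two partners; unless something else is named they are given in electronic energy, in the gas phase, at B3LYP-D3(BJ)/def2-SVP.

We put our fingers on C2 and C3, and on S9 and C6. 1% into the stretch of the path in which the bonds change, the electronic energy at B3LYP-D3(BJ)/def2-SVP in the gas phase stands at 9.4 kcal/mol above the complex of the two partners; C2-C3 is 2.59 Å long (bond order 0.05), S9-C6 is 3.09 Å long (0.05).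

Where does the transition state lie? The transition state lies at 30% of the stretch of the path in which the bonds change, and judged by how far the bond changes have come, the transition state is early.

How high is that saddle point? The calculation finds a 14.8 kcal/mol barrier in electronic energy above the complex of the two partners at B3LYP-D3(BJ)/def2-SVP in the gas phase. Beside it stands an 18.1 kcal/mol barrier in electronic energy above the complex of the two partners at ωB97M-V/def2-TZVP//B3LYP-D3(BJ)/def2-SVP in the gas phase.

In how many stages does the path run? The path runs in one stage.

And where along the stretch does each of the two new bonds make its change? C2-C3 reaches half of its change at 41% of the stretch of the path in which the bonds change, and S9-C6 reaches half of its change at 49% of that stretch.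

We return to C2 and C3, and to S9 and C6. 49% into the stretch of the path in which the bonds change, the electronic energy at B3LYP-D3(BJ)/def2-SVP in the gas phase stands at 9.4 kcal/mol above the complex of the two partners; C2-C3 is 1.94 Å long (bond order 0.62), S9-C6 is 2.70 Å long (0.46).

The point at 49% of that stretch is not the path's end: its energy stands 44.9 kcal/mol above the minimum at the product end of the path. The step carries a reaction energy of -35.5 kcal/mol in electronic energy between the minima at the two ends of the path at B3LYP-D3(BJ)/def2-SVP in the gas phase. With the geometries unchanged, a better level, ωB97M-V/def2-TZVP, gives this step a reaction energy of -46.3 kcal/mol.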